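`[CH2:3]=[S+:9][O-:1].C[C:2]#[C:7]c1ccc([N+](=O)[O-])cc1`

Which bonds must be made and broken among C3, S9, O1, C2 and C7 in `[CH2:3]=[S+:9][O-:1].C[C:2]#[C:7]c1ccc([N+](=O)[O-])cc1>>C[C:2]1=[C:7](c2ccc([N+](=O)[O-])cc2)[O:1][S:9][CH2:3]1`, and what stands at these atoms?

As drawn, from left to right, this step is a 1,3-dipolar cycloaddition of a sulfine (a thiocarbonyl oxide) to an alkyne.

The bonds to be made are C3-C2 and O1-C7, and the drawing shows no bond broken outright. C3-S9 drops to a single bond, and C2-C7, a triple bond in the alkyne, is a double bond in the product. The sulfine is a chain of three heavy atoms. C3 is a methylene end with two hydrogens, doubly bonded to S9, which carries the formal positive charge; S9 is singly bonded to O1, which carries the formal negative charge. The alkyne is internal: C2 bears a methyl group, and C7 bears a benzene ring with a nitro group para to the triple bond. The new bonds pair the ends of the chain with the alkyne carbons in one particular way: the methylene carbon C3 bonds to the methyl-bearing C2, and O1 bonds to the aryl-bearing C7. The product is a neutral five-membered ring of C2, C7, O1, S9 and C3, in which S9 has single bonds to O1 and C3 and carries no formal charge.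

The level is B3LYP-D3(BJ)/def2-SVP throughout, and the kind of energy is electronic; each barrier stands above the separated molecules; every structure stays as optimised in the gas phase; a solvent model changes the energy alone. The barrier of this step is 12.0 kcal/mol in the gas phase, 12.6 kcal/mol in a conductor-like polarizable continuum model of acetonitrile; the shift with the change of medium is +0.6 kcal/mol. Looking at all 695 counted steps of this class, the median shift of the barrier is +3.1 kcal/mol; eight of ten lie between +1.5 kcal/mol and +4.2 kcal/mol; this step, itself counted, lies below that span. Where a further step of this class comes in, the class's rule gives that step's barrier in the conductor-like model of acetonitrile as the one in the gas phase plus 3.1 kcal/mol, the margin being 1.6 kcal/mol, the span's greatest distance from the median; the margin tells how well the one medium's barrier can stand in for the other's, nothing on the continuum model's accuracy; with 1.6 kcal/mol of margin on 3.1 kcal/mol, eight cases of ten share the sign of the shift, while its size runs from +1.5 kcal/mol to +4.2 kcal/mol. With this step's own numbers the rule reads 12.0 kcal/mol plus 3.1 kcal/mol, or 15.1 kcal/mol; the calculation in the conductor-like model of acetonitrile gives 12.6 kcal/mol; the two lie 2.5 kcal/mol apart, outside the margin; with nothing added the gap would be 0.6 kcal/mol: on this step the rule does worse than leaving the barrier as it is. On the same geometries the more reliable ωB97M-V/def2-TZVP gives this step a gas-phase barrier of 23.2 kcal/mol.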